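Take the groups around the reacting atoms in `N1(c2cc(ccc2)Cl)N=C(C)/C(C1=O)=C/c1ccccc1OC[CH:8]=[CH2:6].[C:4](C1CCCCC1)#[N+:9][O-:5]>>c1c(cc(cc1)N1N=C(/C(=C/c2c(OC[C@H:8]3[O:5][N:9]=[C:4]([CH2:6]3)C3CCCCC3)cccc2)C1=O)C)Cl`. In the substrate, C6 is a terminal methylene end of the alkene, with two hydrogens on it. C8, its partner in the double bond, carries one hydrogen and a methylene group, and that methylene is tied through an ether oxygen to a benzene ring. The neighbouring position of that benzene ring bears a second carbon-carbon double bond, which is exocyclic to a five-membered ring with two nitrogens, a carbonyl group, a methyl group and a meta-chlorophenyl group. None of those groups sits directly on a reacting atom. In the cyclohexyl nitrile oxide, C4 carries the cyclohexyl ring and is triple-bonded to N9. N9 has a formal positive charge, and O5, bonded to N9, has a formal negative charge.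

As drawn, the step is a cycloaddition of a nitrile oxide to a terminal alkene.

C6-C4 forms, C8-O5 forms, and C6-C8 drops to a single bond. C4-N9 is drawn triple in the reactant and double in the product. N9-O5 is drawn single on both sides. The new ring in the product holds C8, C6, C4, N9 and O5. The cyclohexyl ring sits on C4, next to the new C6-C4 bond, and the ether chain sits on C8, next to the new C8-O5 bond.

How high is the climb to this structure?

The source of both geometries and energies is a neural network potential, OrbMol v2. The potential was trained to match ωB97M-V/def2-TZVPD. Energies and geometries both carry a correction from a small network taught on similar steps at the potential's target DFT level.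

What do the two new contacts look like at the transition state? How far apart are the atoms of each pair? The transition state shows lengths of 2.16 Å for C6-C4 and 2.29 Å for C8-O5. Beside these stand C6-C4 at 1.51 Å at the end of the path and C8-O5 at 1.44 Å in the path's last minimum.

For the bonding, GFN2-xTB supplied the Wiberg bond orders and the charges. How far has each bond changed at the transition state? The new bonds appear as C6-C4 with a bond order of 0.27 in the transition structure and C8-O5 with a bond order of 0.19. Next to them come C6-C8 with a bond order of 1.69, C4-N9 with a bond order of 2.11 and N9-O5 with a bond order of 1.35.

Which molecule gives charge, and which receives it? The substrate has given up electron density at the transition state, and the cyclohexyl nitrile oxide has taken up electron density at the transition state.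

For what comes now, gas-phase electronic energy is meant, counted from the separated molecules. The computed step has a 9.4 kcal/mol barrier. A single initial conformer underlies the barrier.

And where do the two sides stand against each other? The calculation arrives at an energy change of -54.0 kcal/mol between the separate, relaxed molecules of both sides.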